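Four bonds have to change in `C[O:2][CH2:6][C:5]1(C)C[CH2:1]1>>C[O:2][C:5]1(C)C[CH2:1][CH2:6]1`: C6-C1 forms, O2-C5 forms, C5-C1 breaks and O2-C6 breaks. The steps of one class all share one pattern of changing bonds between the same elements; in this step a carbon-carbon bond forms, a carbon-oxygen bond forms, a carbon-carbon bond breaks and a carbon-oxygen bond breaks; the members are steps that start from one molecule, taken from two public data sets and computed anew. The sorting looks at the changing bonds and at which of them share an atom, at nothing beyond in the molecule; the members hold up to 10 non-hydrogen atoms. The reactant is a cyclopropane whose three ring carbons are C5, C1 and a methylene carbon that carries no label. C5 is a quaternary ring carbon: it bears a methyl group and a methoxymethyl side chain. C1 is a ring methylene carbon with two hydrogens. The side chain runs from C5 through the methylene carbon C6 to O2, an ether oxygen whose other neighbour is a methyl carbon. C6 stands outside the ring and C1 within it; the two carbons are both bonded to C5 and have no bond to each other. O2 is separated from C5 by C6. At the saddle point the reacting atoms form a ring of four atoms, in the sequence C6, C1, C5, O2. In the product, a cyclobutane, C6-C1 closes a ring of four carbons: C5, the unlabelled methylene carbon, C1 and C6. C5 now bears the methoxy group and its methyl group. Gas phase, electronic energies, barriers from the minimum at the reactant end of the path; the geometries come from B3LYP-D3(BJ)/def2-SVP. From B3LYP-D3(BJ)/def2-SVP to ωB97M-V/def2-TZVP this step's barrier goes from 89.0 kcal/mol to 93.6 kcal/mol: by +4.6 kcal/mol. For that change the class's median is +4.9 kcal/mol over 95 steps computed alike; eight of ten lie between +1.5 kcal/mol and +8.1 kcal/mol; this step lies inside that span. The barrier at ωB97M-V/def2-TZVP of a next step computed alike is estimated by its barrier at B3LYP-D3(BJ)/def2-SVP with the class's median added, give or take 3.4 kcal/mol: in the class itself that held for eight of ten or more of the steps. This step's own barriers, 89.0 kcal/mol at B3LYP-D3(BJ)/def2-SVP and 93.6 kcal/mol at ωB97M-V/def2-TZVP, differ by 4.6 kcal/mol; the class's median added gives a sum of 93.9 kcal/mol, 0.3 kcal/mol away: within the allowance. This step is itself among the 95 steps counted.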